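Look at the reactant with me, `O[C@H:3]1C[O:7][C:8]1=[O:9]`, and put yourself in the seat of somebody who has only the drawing. The forecaster thought at once of an extrusion: the carbonyl carbon C8 would leave the four-membered ring with O9, and O7 would change partners. You can read the bookkeeping off the structures yourself. C3-C8 breaks, O7-C8 breaks, and C3-O7 forms, which gives the three-membered ether `O[C@H:3]1C[O:7]1` beside `[O+:9]#[C-:8]`.

How high would the barrier be? The forecaster reasoned that O7 would have to swing toward C3 from the side where C8 departs. It reasoned that such a contraction would have poor orbital overlap, so a high barrier was expected. The forecaster argued that the hydroxyl group on C3 could help somewhat, since its lone pair might stabilise positive character on C3. Even so, it expected a barrier like those it associated with other extrusions from small rings.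

What about the geometry? The forecaster pictured O7-C8 as largely broken at the transition state, with C8 close to being carbon monoxide. It expected C3-O7 to be clearly shortened from its distance across the reactant ring toward its value in the product. The forecaster thought that the products would lie above the reactant in energy. It concluded that this, with the advanced cleavage at C8, should make the transition state late.

Bond orders (Wiberg, IAO basis) and IAO charges are ours, at B3LYP-D3(BJ)/def2-SVP on the geometries of the data set of Grambow, Pattanaik and Green, as is any energy named at that level. The saddle point and the energies at B97-D3/def2-mSVP are that set's own: enthalpies in the gas phase, each side as the set optimised it, the molecules of a side together as one complex. The set checked that the motion of the imaginary mode fits the bonds that change, and it reports no path followed down from the saddle point.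

Now you can set the pictures side by side, bond by bond. Take the ring oxygen's old bond to the carbonyl carbon. The optimised structures have O7-C8 measuring 1.38 Å in the reactant and O7-C8 measuring 2.15 Å at the transition state. On that distance, the forecast of 2.00 Å for O7-C8 is 0.15 Å shorter than the calculated value and counts as a hit.

And the other bond to C8? Here you find C3-C8 measuring 1.55 Å in the reactant and C3-C8 measuring 2.47 Å at the transition state.

Then the new bond of the ether ring. The saddle point shows C3-O7 measuring 2.21 Å, and the other picture has C3-O7 measuring 1.43 Å in the products' complex. The blind forecast of 1.80 Å for C3-O7 at the transition state is 0.41 Å shorter than the calculated value.

How far has each bond come, counted in bond order? For the two bonds to C8, C3-C8 has made 84% of its change in bond order, and O7-C8 has made 71% of its change in bond order. For the closing bond, C3-O7 has made 29% of its change in bond order. The comparison within this one picture is plain: at the transition state, C3-C8 is further along than C3-O7, and at the transition state, C3-O7 is less advanced than O7-C8. The carbonyl bond itself comes with a C8-O9 bond order of 2.34 at the transition state. The three reacting atoms form a ring of three atoms here, and on average the three forming and breaking bonds stand at 62% of their change in bond order. As for the look of the transition state, the blind forecast that the transition state would be late holds: the saddle point is late.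

Where does the charge sit? On the carbonyl carbon the analysis puts 0.50 e on C8 in the reactant and 0.10 e on C8 at the transition state. For the ring oxygen you read -0.36 e on O7 in the reactant and -0.57 e on O7 at the transition state.

That leaves the energies. Between the two sides the data set has a reaction energy of 22.1 kcal/mol. For the way back it has a reverse barrier above the products' complex that comes to 38.6 kcal/mol. And how high is the forward climb? The calculation finds a barrier of 60.7 kcal/mol above the reactant. Set against this number, the blind forecast of 78.0 kcal/mol for the barrier lies 17.3 kcal/mol over the calculated value.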